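How high is the barrier that the difluorophenyl ring must cross as it turns against the fused bicycle? `C([C@H]1O[C@@H](c2[cH:4][c:1]([c:8]3n2ncnc3[NH2:10])-[c:7]2[c:6]([F:9])cc(F)c[cH:2]2)[C@H](O)[C@@H]1O)O` The moving part is C7-C1, the bond that joins the difluorophenyl ring to the five-membered ring of the bicycle. The energies and coordinates are those of a neural network potential, OrbMol v2. The bicycle fuses that five-membered ring to a six-membered ring, and it carries the amino group on the carbon beside C8 and a sugar on the carbon beside C4. Around C7-C1, C8 belongs to a fused ring, C4 bears a hydrogen, C6 bears a fluorine and C2 bears a hydrogen. What happens here is the passage of two linked aromatic rings through one plane. In the flat form C6 lines up with C4, and C2 with C8.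

The forecaster saw C4 carrying only H4 on the splayed outer edge of the five-membered ring and judged that side roomy. F9 beside H4 was taken to cost little, perhaps even to attract faintly, whereas H2 pressing against the amino group beside C8, with its inward H10, was thought to supply most of the barrier. The forecaster reasoned that the amino group could twist, pyramidalise and bend away, that the C7-C1 bond could splay and stretch, and that full overlap between the rings in the flat form would recover a little energy at the peak. For the start, the forecaster pictured clearly twisted rings, which kept some overlap between them while letting H10 lean toward the aryl face or the fluorine. The sugar was judged remote, apart from small hydrogen-bond shifts in the gas phase. On these grounds the forecaster settled on a moderate barrier.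

The calculation then followed the ring through the passage. The potential approximates ωB97M-V in def2-TZVPD. In the form it leaves the twist about C7-C1 is about 55°, at the saddle point 20°, in the form it reaches about 55°. The guess of 50° for the twist at the start was about 5° too narrow. At the saddle point the dihedral angle C6-C7-C1-C8 comes to 155°. At the transition state, where C6 meets C4, F9···H4 is down to 2.13 Å, and where C2 passes C8, the nearest approach is H2···H10 at 1.74 Å. C7-C1 moves from 1.48 Å through 1.49 Å at the transition state to 1.47 Å. The angle C7-C1-C8 goes from 127° in the form it leaves to 132° at the saddle and to 127° in the form it reaches. The zero is the starting minimum, with gas-phase electronic energy. The passage costs a barrier of 13.1 kcal/mol. The path was traced from one starting conformer. The forecast of 6.0 kcal/mol for the barrier was 7.1 kcal/mol too low. End minus start comes to 0.1 kcal/mol, and the two count as level. Only this passage was computed, not the one that brings C6 past C8.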